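`CO[B:3](OC)[CH2:4][C:6]#[C:1]C1CC1.[CH2:2]=[O:5]`

On the left, boron B3 carries two methoxy groups and the methylene carbon C4, and C4 is tied to C6, one end of a triple bond. The other end of that triple bond, C1, carries a cyclopropyl ring. The partner is formaldehyde, whose carbon C2 holds two hydrogens and a double bond to O5. The step as drawn is `CO[B:3](OC)[CH2:4][C:6]#[C:1]C1CC1.[CH2:2]=[O:5]>>CO[B:3](OC)[O:5][CH2:2][C:1](C1CC1)=[C:6]=[CH2:4]`. The step drawn here, read from left to right, is a propargylboration of an aldehyde, in which the far end of the triple bond takes the carbonyl carbon over a ring of six. The two starting molecules, `CO[B:3]([CH2:4][C:6]#[C:1]C1CC1)OC` and `[CH2:2]=[O:5]`, become one product, `[CH2:4]=[C:6]=[C:1]([CH2:2][O:5][B:3](OC)OC)C1CC1`, an allene linked through a methylene group to a borate. Two new bonds appear on the product side. C1-C2 forms, joining the carbonyl carbon to the cyclopropyl-bearing alkyne carbon. B3-O5 forms, putting the carbonyl oxygen on boron. C4-B3 breaks, and boron ends up with three oxygens around it and no carbon. C6-C4 rises to a double bond. C1-C6, triple on the left, is drawn double on the right. O5-C2 drops to a single bond. C6 has double bonds to both neighbours in the product, with C4 as the methylene end of the allene. C2 is a methylene group between C1 and O5. The two levels differ in how the energy is computed, not in the structures: the geometries are those of B3LYP-D3(BJ)/def2-SVP; each reaction energy is taken between the separate, relaxed molecules of the two sides; all energies are electronic energies in the gas phase. This step's reaction energy reads -50.0 kcal/mol at M06-2X/def2-TZVP and -48.2 kcal/mol at ωB97M-V/def2-TZVP: the reaction energy shifts by +1.8 kcal/mol. Over 34 counted steps of this class, the same change of level shifts the reaction energy by +1.7 kcal/mol in the median, by +1.4 kcal/mol to +2.3 kcal/mol in eight of ten; among those counted, this step lies inside that span. On a further step of the class, the reaction energy at ωB97M-V/def2-TZVP is estimated as the one at M06-2X/def2-TZVP plus 1.7 kcal/mol, give or take 0.6 kcal/mol (how far that span reaches from its median); that margin is on the change of level alone. For this step the rule yields -50.0 kcal/mol plus 1.7 kcal/mol, that is -48.3 kcal/mol; at ωB97M-V/def2-TZVP the calculation gives -48.2 kcal/mol, a gap of 0.1 kcal/mol, inside the margin.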